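Which bonds have to be made and which have to be broken can be read from the labelled reaction `O=c1o[cH:8][cH:1][cH:7][c:9]1F.C[Si](C)(C)[C:5]#[CH:2]>>C[Si](C)(C)[C:5]1=[CH:2][C@:9]2(F)C(=O)O[C@H:8]1[CH:1]=[CH:7]2`. The step drawn here, read from left to right, is a Diels-Alder reaction of a 2-pyrone with an alkyne. Two bonds form, C9-C2 and C8-C5, and no bond breaks; every other change is a change of bond order. The pyrone `O=c1o[cH:8][cH:1][cH:7][c:9]1F` is a six-membered ring of the carbonyl carbon, the ring oxygen and the four carbons C8, C1, C7 and C9. C8 is bonded to the ring oxygen and bears a hydrogen. C1 and C7 each bear a hydrogen. C9 is bonded to the carbonyl carbon and bears the fluorine. The two ends of the carbon chain C9, C7, C1, C8 are the atoms that take up the new bonds. The alkyne `[CH:2]#[C:5][Si](C)(C)C` is a terminal one: C2 bears a hydrogen and C5 bears the trimethylsilyl group. C9-C2 joins the fluorine-bearing carbon to the hydrogen-bearing alkyne carbon, and C8-C5 joins the carbon next to the ring oxygen to the silyl-bearing alkyne carbon. Within the pyrone, C9-C7 and C1-C8 each drop to a single bond, and C7-C1 rises to a double bond. In the alkyne, C2-C5 drops to a double bond. The product holds a new six-membered carbon ring of C9, C2, C5, C8, C1 and C7, and the lactone link of carbonyl carbon and ring oxygen spans C9 and C8 as a third bridge. C9 now bears no hydrogen and has four bonds to fluorine and three carbons.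

The geometries come from B3LYP-D3(BJ)/def2-SVP; the barriers, electronic energies in the gas phase, count from the separated molecules. -10.4 kcal/mol: by so much this step's barrier moves from B3LYP/def2-SVP, 25.3 kcal/mol, to B3LYP-D3(BJ)/def2-SVP, 14.9 kcal/mol. Among the 30 steps of its class computed alike the median move is -10.4 kcal/mol; between -11.1 kcal/mol and -9.5 kcal/mol lie eight of ten: this step lies inside that span. What to allow for on a next step of this class computed alike: 0.9 kcal/mol around the barrier at B3LYP/def2-SVP with the class's median added, as in eight of ten or more of these steps. On this step itself 25.3 kcal/mol with the median added gives 14.9 kcal/mol, 0.0 kcal/mol from the 14.9 kcal/mol at B3LYP-D3(BJ)/def2-SVP: within that allowance; without the median added the miss is 10.4 kcal/mol; this step is one of the 30 steps counted.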